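`C/[C:9](c1ccc(Cl)cc1)=[S+:1]\[O-:2].FC(F)(F)[C:5]#[CH:6]>>C[C@@:9]1(c2ccc(Cl)cc2)[S:1][O:2][CH:6]=[C:5]1C(F)(F)F`

`C/[C:9](C1OCCO1)=[S+:1]\[O-:2].FC(F)(F)[C:5]#[CH:6]>>C[C@@:9]1(C2OCCO2)[S:1][O:2][CH:6]=[C:5]1C(F)(F)F`

The two reactions drawn here belong to one class: read from left to right, each is a 1,3-dipolar cycloaddition of a sulfine (a thiocarbonyl oxide) to an alkyne.

Same in both: the alkyne and the sulfine core. The alkyne is a terminal one: C5 carries the trifluoromethyl group, C6 carries the hydrogen, and C5-C6 is the triple bond. In the sulfine, C9 is double-bonded to S1 and S1 is bonded to O2; as drawn, S1 has a formal positive charge and O2 a formal negative one. C9 also carries a methyl group in both members.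

Two bonds form, the same two in both reactions: C9-C5 and O2-C6. Nothing is drawn as breaking outright. C9-S1 drops to a single bond and C5-C6 drops to a double bond.

The one change is the remaining group on C9. In the 4-chlorophenyl member it is a benzene ring joined to C9 through one ring carbon, with chlorine on the ring carbon opposite. In the 1,3-dioxolan-2-yl member it is a saturated five-membered ring of three carbons and two oxygens, joined to C9 through the carbon between the two oxygens. Either way the group stands directly on C9, an atom of the new bond C9-C5.

Each product is a neutral five-membered ring running C9, S1, O2, C6, C5, with a double bond between C5 and C6. The trifluoromethyl group stands on C5, and C9 is a saturated ring carbon bearing the methyl group and the changed group.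

Both media are asked on one set of geometries, optimised in the gas phase; electronic energy and the level B3LYP-D3(BJ)/def2-SVP hold for every barrier here; gaps of 1.0 kcal/mol or less are left uncalled; for either member a barrier is the height above the separated molecules.

The 4-chlorophenyl member's barrier stands at 6.5 kcal/mol and the 1,3-dioxolan-2-yl member's at 8.7 kcal/mol in the gas phase; the 4-chlorophenyl member's is the lower by 2.2 kcal/mol.

In a conductor-like polarizable continuum model of acetonitrile the calculation gives 9.9 kcal/mol for the 4-chlorophenyl member and 12.2 kcal/mol for the 1,3-dioxolan-2-yl member; between the two lies a gap of 2.3 kcal/mol, the 4-chlorophenyl member being the lower.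

The barriers move by +3.4 kcal/mol for the 4-chlorophenyl member and by +3.5 kcal/mol for the 1,3-dioxolan-2-yl member between the gas phase and the conductor-like model of acetonitrile; taken as the 1,3-dioxolan-2-yl member's barrier less the 4-chlorophenyl member's, the gap is +2.2 kcal/mol in the gas phase and +2.3 kcal/mol in the conductor-like model of acetonitrile, a move of 0.1 kcal/mol.

Among 562 counted pairs that 457 reactions of the class form, barriers move by 3.0 kcal/mol in the median, gaps by 0.4 kcal/mol, each taken without its sign; in eight of ten pairs the gap moves by 1.0 kcal/mol at most; among the 276 pairs with a called gap in the gas phase the order is the same in the conductor-like model of acetonitrile for 221, the other way round for 1 and too close to call for 54; this pair is among those counted.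

As for a further pair of this class, the gap in the gas phase stands for the gap in the conductor-like model of acetonitrile, give or take 1.0 kcal/mol in eight cases of ten; the barriers themselves move at least twice as far: 3.0 kcal/mol in the median against 0.4 kcal/mol; none of these numbers says how accurate the continuum model is.

This pair's gap moves by 0.1 kcal/mol, within the 1.0 kcal/mol that eight of ten keep; and the order stands: the lower barrier is the 4-chlorophenyl member's in the gas phase and in the conductor-like model of acetonitrile.

How often such an estimate holds was counted on some computed cases of the class; for further cases it may hold less often.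

The def2-SVP basis is too small for the bonds of oxidised sulfur. The gas-phase barriers are better taken from ωB97M-V/def2-TZVP, which on the same geometries gives 17.1 kcal/mol for the 4-chlorophenyl member and 19.8 kcal/mol for the 1,3-dioxolan-2-yl member.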